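`O=[N+]([O-])c1cccc([C:1](=[O:7])[SiH3:6])c1>>O=[N+]([O-])c1cccc([C:1][O:7][SiH3:6])c1`

`Cc1ccc([C:1](=[O:7])[SiH3:6])cc1>>Cc1ccc([C:1][O:7][SiH3:6])cc1`

As drawn, from left to right, either reaction is a 1,2-shift of silicon from carbon to oxygen in an acylsilane.

The single change between the two structures is one ring substituent: the 3-nitrophenyl member carries a nitro group and the 4-methylphenyl member a methyl group. Everything else in the two molecules is the same. Each is an aryl ketone in which a silyl group takes the place of the second carbon group: the carbonyl carbon C1 holds a double bond to O7, a bond to the ring and a bond to Si6, and Si6 bears three hydrogens. The changed group sits on neither reacting atom and on no neighbour of one. It stands further off, on the ring: meta to the ring carbon attached to C1 in the 3-nitrophenyl member, para to that carbon in the 4-methylphenyl member. In both reactions the Si6-O7 bond forms, the Si6-C1 bond breaks, and C1-O7 drops to a single bond. The product in each case is a siloxycarbene: C1 stays bonded to the ring and to O7, and O7 now carries the silyl group. The ring and its substituent are drawn unchanged on the two sides of the arrow.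

The two barriers have the same kind of zero: the reactant at its lowest located minimum; no lower barrier is named where the two lie within 1.0 kcal/mol; one set of geometries, from B3LYP-D3(BJ)/def2-SVP, serves both levels; electronic energy and the gas phase apply to every barrier here.

At B3LYP-D3(BJ)/def2-SVP one finds a barrier of 36.3 kcal/mol for the 3-nitrophenyl member and of 34.6 kcal/mol for the 4-methylphenyl member; the gap is 1.7 kcal/mol, and the lower barrier is the 4-methylphenyl member's.

The 3-nitrophenyl member's barrier stands at 29.4 kcal/mol and the 4-methylphenyl member's at 27.9 kcal/mol at ωB97M-V/def2-TZVP: the two lie 1.5 kcal/mol apart, and the 4-methylphenyl member has the lower barrier.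

Between B3LYP-D3(BJ)/def2-SVP and ωB97M-V/def2-TZVP the two barriers move by -6.9 kcal/mol (the 3-nitrophenyl member) and -6.7 kcal/mol (the 4-methylphenyl member); the gap, the 4-methylphenyl member's barrier less the 3-nitrophenyl member's, goes from -1.7 kcal/mol to -1.5 kcal/mol: a move of 0.2 kcal/mol.

With 98 pairs of 80 reactions of this class counted, the median size of a barrier's move is 6.8 kcal/mol, that of a gap's move 0.5 kcal/mol; 1.0 kcal/mol or less is the move of eight gaps in ten; where the gap is called at B3LYP-D3(BJ)/def2-SVP, in 60 pairs, the order holds at ωB97M-V/def2-TZVP in 54, turns in none and is too close to call in 6; this pair is among those counted.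

As for a further pair of this class, take the gap at B3LYP-D3(BJ)/def2-SVP as the estimate of the gap at ωB97M-V/def2-TZVP, usually to within 1.0 kcal/mol; the barriers themselves move at least twice as far: 6.8 kcal/mol in the median against 0.5 kcal/mol; these numbers leave aside how near either level comes to the truth.

This pair's own move of the gap, 0.2 kcal/mol, lies within the 1.0 kcal/mol that covers eight cases of ten; the order of the two holds, with the 4-methylphenyl member the lower at B3LYP-D3(BJ)/def2-SVP as at ωB97M-V/def2-TZVP.

How often such an estimate holds was counted on some computed cases of the class; for further cases it may hold less often.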